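The question is what barrier and what transition state this step has, judged from the structures alone and then by calculation. The forecaster could see the structures, the bonds that change, the level and the medium; it could see no number of the calculation. The step as drawn is `COC(=O)O[C:3]1=[CH:4][C@H:1](C)[N:9]=[N:6][CH2:2]1>>COC(=O)O[C:3](/[CH:4]=[CH:1]/C)=[CH2:2].[N:9]#[N:6]`.

As drawn, from left to right, this step is a retro-Diels-Alder loss of dinitrogen from a 3,6-dihydropyridazine to a diene.

The starting ring has six members. It carries a double bond between C3 and C4 and a second double bond between N9 and N6. C1 bears a methyl group and is joined to C4 and N9. C2 is a methylene joined to C3 and N6, and C3 bears the oxygen of the carbonate group. On the way to the products C1-N9 and C2-N6 break, and N6-N9 rises to a triple bond. C1-C4 and C3-C2 rise to double bonds, and C4-C3 drops to a single bond.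

The forecaster reasoned that the new triple bond in dinitrogen and the conjugated diene would give a strong driving force. Such a driving force should place the transition state toward the reactant side, with both breaking bonds moderately stretched and the ring still recognizable. The forecaster thought that the doubly bonded nitrogen pair would need little reorganization and that conjugation would stabilize the developing diene. From these two points the forecaster inferred the height of the barrier. The forecaster argued that the two breaking bonds would stretch unequally. It reasoned that the methyl group on C1 would release electrons into the developing allylic system and would loosen C1-N9. It judged that the unsubstituted methylene at C2 would get no such push. The forecaster thought that the oxygen on C3 would favour charge at C2 and that this effect would be weaker than the methyl effect at C1. It concluded that C1-N9 would be the longer of the two bonds, that C2-N6 would trail it and that the geometry would be early.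

Now the calculation. The level is ωB97M-V/def2-TZVP//B3LYP-D3(BJ)/def2-SVP in the gas phase and the energies are given in electronic energy, unless something else is named; a barrier is counted from the reactant at its lowest located minimum. For the whole step the calculation gives a reaction energy in electronic energy between the separate, relaxed molecules of the two sides at ωB97M-V/def2-TZVP//B3LYP-D3(BJ)/def2-SVP in the gas phase that comes to -36.3 kcal/mol. A structure with a single imaginary frequency of 511i cm-1 marks the top of the path. For the height of the climb, the calculation has a barrier in electronic energy above the reactant at its lowest located minimum at ωB97M-V/def2-TZVP//B3LYP-D3(BJ)/def2-SVP in the gas phase that comes to 12.3 kcal/mol. The blind forecast of 23.0 kcal/mol for the barrier in electronic energy above the reactant at its lowest located minimum at ωB97M-V/def2-TZVP//B3LYP-D3(BJ)/def2-SVP in the gas phase was 10.7 kcal/mol too high.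

The two breaking bonds come next, beginning on the methyl side. The path opens with C1-N9 measuring 1.52 Å at the reactant end of the path, and the optimised structure at its top has C1-N9 measuring 1.85 Å at the transition state. The forecast of 2.20 Å for C1-N9 was 0.35 Å too long. On the methylene side the path opens with C2-N6 measuring 1.50 Å at the reactant end of the path, and the optimised structure at its top has C2-N6 measuring 1.81 Å at the transition state. The forecast of 2.02 Å for C2-N6 was 0.21 Å too long.

The remaining question concerns the electrons in all six changing bonds. Charges are IAO charges and bond orders are Wiberg bond orders in the IAO basis, at B3LYP-D3(BJ)/def2-SVP. The two bonds to nitrogen stand at C1-N9 with a bond order of 0.56 at the transition state and C2-N6 with a bond order of 0.61. The carbon chain of the coming diene has C1-C4 with a bond order of 1.27, C3-C2 with a bond order of 1.24 and C4-C3 with a bond order of 1.53. The nitrogen pair has N6-N9 with a bond order of 2.35. Along the path C1-N9 and C2-N6 change together, and along the path the bonds change in one stage. Of the stretching of the two breaking bonds in the imaginary mode, C1-N9 makes up 49%. How far have the breaking bonds come? C1-N9 has made 40% of its change in bond order at the transition state, and C2-N6 has made 36% of its change in bond order. The two breaking bonds have made 38% of their change in bond order on average. The blind forecast that the transition state would be early holds: this is an early transition state.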